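Reading the groups off `CC(C)(C1CC1)[C:7]#[CH:9].C[S:8][OH:2]>>CC(C)(C1CC1)/[CH:7]=[CH:9]/[S@@:8](C)=[O:2]`, the inner alkyne carbon C7 carries a quaternary carbon with two methyl groups and a cyclopropyl ring, and the end carbon C9 carries one hydrogen. In the sulfenic acid, S8 bears a methyl group and is joined to O2, and O2 carries H2. As drawn, from left to right, this step is a syn addition of a sulfenic acid to an alkyne over five centres, giving the vinyl sulfoxide. Two bonds form and one breaks. H2 passes from oxygen to carbon: the O2-H2 bond breaks and the C7-H2 bond forms at the alkyne carbon that carries the quaternary centre. Sulfur takes the other alkyne carbon, with the C9-S8 bond forming in the same step. The product has C7-C9 drawn as a double bond, with H2 and the quaternary carbon on C7, and S8 and one hydrogen on C9. The quaternary carbon and S8 are drawn trans across that double bond. S8 now bears the methyl group, C9 and a double bond to O2, and it is drawn as a stereocentre of one defined configuration. Gas phase, electronic energies, barriers from the separated molecules; the geometries come from B3LYP-D3(BJ)/def2-SVP. From B3LYP-D3(BJ)/def2-SVP to B3LYP-D3(BJ)/def2-TZVP this step's barrier goes from 8.7 kcal/mol to 11.4 kcal/mol: by +2.7 kcal/mol. The moves of 338 steps computed alike in its class have the median +1.7 kcal/mol; the middle eight tenths reach from +1.2 kcal/mol to +2.8 kcal/mol: this step lies inside that span. On a next step computed alike the B3LYP-D3(BJ)/def2-SVP barrier and the class's median together estimate the barrier that B3LYP-D3(BJ)/def2-TZVP would give, allowance 1.1 kcal/mol: eight of ten or more of the counted steps lay inside. If nothing is added, this step's barrier at B3LYP-D3(BJ)/def2-SVP is 2.7 kcal/mol off the one at B3LYP-D3(BJ)/def2-TZVP; counting the median in, the sum is 10.4 kcal/mol, the distance 1.0 kcal/mol: within the allowance. This step is one of the 338 steps counted.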